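`C[C:4]1(C)[CH:3]=[CH:9][CH:7]=[C:1](c2ccncc2)[S:2]1>>C[C:4](C)=[CH:3]/[CH:9]=[CH:7]\[C:1](c1ccncc1)=[S:2]`

`CCO[C:1]1=[CH:7][CH:9]=[CH:3][C:4](C)(C)[S:2]1>>CCO[C:1](/[CH:7]=[CH:9]\[CH:3]=[C:4](C)C)=[S:2]`

Read from left to right, both reactions drawn here are of one class: each is a six-electron ring opening of a 2H-thiopyran, in which the bond from sulfur to the saturated ring carbon breaks, to an open-chain thiocarbonyl compound with a cis middle double bond.

The two structures differ at one position, the group on C1. In the 4-pyridyl member C1 bears a pyridine ring, joined through the ring carbon opposite the ring nitrogen; in the ethoxy member C1 bears an ethoxy group, joined through its oxygen. The rest of the two reactants is the same. Each reactant is a six-membered ring of S2, C1, C7, C9, C3 and C4, with double bonds at C1-C7 and C9-C3. C4 is the saturated ring carbon and carries two methyl groups. In both members one bond breaks, S2-C4, and no new bond forms between atoms that were apart. S2-C1, C4-C3 and C9-C7 each rise to a double bond, and C3-C9 and C7-C1 each drop to a single bond. The varied group stands next to the breaking bond: its carbon C1 is bonded to S2, which loses its bond to C4. Each product is an open chain, with S2 as a thiocarbonyl sulfur on C1, which keeps the varied group. At the far end of the chain, C4 carries its two methyl groups and is double-bonded to C3. The 4-pyridyl member gives a thioketone, and the ethoxy member a thionoester.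

A gap is called only where it is larger than 1.0 kcal/mol; one set of geometries, from B3LYP-D3(BJ)/def2-SVP, serves both levels; the two barriers have one kind of zero: the reactant at its lowest located minimum; the numbers compared are electronic energies in the gas phase.

At M06-2X/def2-TZVP, the 4-pyridyl member has a barrier of 30.4 kcal/mol and the ethoxy member one of 24.4 kcal/mol, a gap of 6.0 kcal/mol with the ethoxy member as the lower.

At ωB97M-V/def2-TZVP the barrier is 31.4 kcal/mol for the 4-pyridyl member and 25.4 kcal/mol for the ethoxy member, a gap of 6.0 kcal/mol with the ethoxy member as the lower.

From M06-2X/def2-TZVP to ωB97M-V/def2-TZVP the 4-pyridyl member's barrier moves by +1.0 kcal/mol and the ethoxy member's by +1.0 kcal/mol; the gap, the ethoxy member's barrier less the 4-pyridyl member's, stays at -6.0 kcal/mol: no move, to the tenth.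

Among 263 counted pairs that 242 reactions of the class form, by size, the median move is 1.2 kcal/mol for a barrier and 0.2 kcal/mol for a gap, and eight gaps of ten move by 0.4 kcal/mol or less; the order that is called at M06-2X/def2-TZVP, in 154 pairs, stands at ωB97M-V/def2-TZVP in 148, is turned round in none and is too close to call in 6; this pair is among those counted.

When a further pair of the class is taken up, what the gap is at M06-2X/def2-TZVP serves as the estimate at ωB97M-V/def2-TZVP, and 0.4 kcal/mol is what eight of ten keep within; against a gap's 0.2 kcal/mol, a barrier's own median move is 1.2 kcal/mol: twice as much or more; these numbers leave aside how near either level comes to the truth.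

This pair's gap moves by 0.0 kcal/mol, within the 0.4 kcal/mol that eight of ten keep; and the order stands: the lower barrier is the ethoxy member's at M06-2X/def2-TZVP and at ωB97M-V/def2-TZVP.

How often such an estimate holds was counted on some computed cases of the class; for further cases it may hold less often.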